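Begin with the frontier orbitals of the two molecules in this reaction: `C[O:1][C:3]Cl.Clc1cccc([SiH3:6])c1>>C[O:1][C@@H:3](Cl)[SiH2:6]c1cccc(Cl)c1`. Partner A is `C[O:1][C:3]Cl`, which bears O1 and C3, and partner B is `[SiH3:6]c1cccc(Cl)c1`, which bears Si6 and H6. Partner A has the HOMO of partner A at -6.6 eV at B3LYP-D3(BJ)/def2-SVP and the LUMO of partner A at -1.6 eV at B3LYP-D3(BJ)/def2-SVP. Partner B has the HOMO of partner B at -6.9 eV at B3LYP-D3(BJ)/def2-SVP and the LUMO of partner B at -1.0 eV at B3LYP-D3(BJ)/def2-SVP. Now pair each HOMO with the LUMO of the other partner: the gap from the HOMO of partner A to the LUMO of partner B at B3LYP-D3(BJ)/def2-SVP, 5.6 eV, is larger than the gap from the HOMO of partner B to the LUMO of partner A at B3LYP-D3(BJ)/def2-SVP, 5.3 eV. Keep that pairing in mind, and we will come back to the flow of electrons.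

The step drawn here, read from left to right, is an insertion of a singlet carbene into the Si-H bond of a hydrosilane.

What has to change? C3 carries O1 and a chlorine and nothing else. Si6 carries three hydrogens and a ring with a chlorine on it. C3-Si6 forms, C3-H6 forms and Si6-H6 breaks, so both new bonds end on C3. How far has each of these three bonds come at the saddle point? And how high is that saddle point?

Take the geometry, marked by a single imaginary frequency of 723i cm-1. The optimised structure has lengths of 2.82 Å for C3-Si6 and 1.21 Å for C3-H6 and 1.90 Å for Si6-H6 at the transition state. For scale, the path starts from an Si6-H6 distance of 1.49 Å at the reactant end of the path and ends with a C3-Si6 distance of 1.93 Å at the product end of the path and a C3-H6 distance of 1.10 Å.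

Now the bonding. Bond orders are Wiberg bond orders in the IAO basis and charges are IAO charges, at B3LYP-D3(BJ)/def2-SVP. You read a C3-Si6 bond order of 0.48 at the transition state, a C3-H6 bond order of 0.67 and an Si6-H6 bond order of 0.27. In terms of progress, C3-Si6 has made 55% of its change in bond order, while C3-H6 has made 71% of its change in bond order and Si6-H6 has made 72% of its change in bond order. Which bonds stand where? At the transition state, C3-Si6 is less advanced than C3-H6, and at the transition state, Si6-H6 is further along than C3-Si6. Si6-H6 and C3-H6 are about equally far along at the transition state. And the place between the two ends? This is a late transition state, and the path has a single stage.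

Back to the electrons: which partner gives them? Partner B has given up 0.13 e of charge at the transition state, and partner A has taken up 0.13 e of charge at the transition state. On the hydrogen in transit, the charge runs from -0.12 e on H6 at the reactant end of the path to 0.10 e on H6 at the transition state.

So how high is the climb? Unless the sentence names something else, read every energy as electronic energy at ωB97M-V/def2-TZVP on geometries from B3LYP-D3(BJ)/def2-SVP in the gas phase and every barrier as measured from the complex of the two partners. The calculation gives a barrier that comes to 27.5 kcal/mol in electronic energy above the complex of the two partners at ωB97M-V/def2-TZVP//B3LYP-D3(BJ)/def2-SVP in the gas phase. And where does the step end? It closes with a reaction energy that comes to -52.8 kcal/mol in electronic energy between the minima at the two ends of the path at ωB97M-V/def2-TZVP//B3LYP-D3(BJ)/def2-SVP in the gas phase.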